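What are the barriers of the chair and boat paths in the rearrangement of `[CH2:9]=[C:8](OC)[O:6][CH2:1]/[CH:3]=[CH:5]/C(F)(F)F`, and what separates their two transition states?

Start with the groups on the reacting atoms. C8 carries the methoxy group and O6, and it is double-bonded to the methylene end C9. O6 links C8 to C1, a methylene carbon. C1 is joined to C3, and C3 is joined to C5 by a double bond drawn trans. C5 carries one hydrogen and the trifluoromethyl group. The chain C9, C8, O6, C1, C3, C5 therefore has its two ends within reach of each other.

The labelled reaction is `CO[C:8](=[CH2:9])[O:6][CH2:1]/[CH:3]=[CH:5]/C(F)(F)F>>CO[C:8]([CH2:9][C@H:5](C(F)(F)F)[CH:3]=[CH2:1])=[O:6]`. In the same step C9-C5 forms and O6-C1 breaks. C8-O6 rises to a double bond and C1-C3 rises to a double bond, while C9-C8 and C3-C5 each drop to a single bond. The product has an ester group on C8, and C9 now links that group to C5, which carries the trifluoromethyl group and a vinyl group.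

Both paths make and break these same bonds, and at each transition state the reacting atoms form a ring of six atoms. The paths go by the shape of that ring, boat or chair. As drawn, the boat path leads to `[CH2:1]=[CH:3][C@H:5]([CH2:9][C:8](=[O:6])OC)C(F)(F)F` and the chair path to `[CH2:1]=[CH:3][C@@H:5]([CH2:9][C:8](=[O:6])OC)C(F)(F)F`, but these two products are mirror images and each path gives both, so the configuration shown at C5 is arbitrary.

The forecaster reasoned that the chair would keep the two partial pi systems staggered. The forecaster pictured the methoxy group and the trifluoromethyl group pointing outward in the chair. The boat should bring these two groups nearer to each other and to the interior of the ring. The forecaster argued that eclipsing in the boat would add to its energy. The forecaster judged that the trifluoromethyl group would weigh on both paths alike. The forecaster expected that the chair path would have the lower barrier and that the gap would be of the size belonging to a single substituent at each end of the ring.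

The level is ωB97M-V/def2-TZVP//B3LYP-D3(BJ)/def2-SVP in the gas phase and the energies are given in electronic energy, unless something else is named; a barrier is counted from the reactant at its lowest located minimum. On the order of the two barriers, the blind forecast that the chair path would have the lower barrier holds: the barrier in electronic energy above the reactant at its lowest located minimum at ωB97M-V/def2-TZVP//B3LYP-D3(BJ)/def2-SVP in the gas phase on the boat path, 29.1 kcal/mol, is higher than that on the chair path, 26.0 kcal/mol. The blind forecast of 4.0 kcal/mol for the gap by which the chair path would lie below the other, both barriers taken in electronic energy above the reactant at its lowest located minimum at ωB97M-V/def2-TZVP//B3LYP-D3(BJ)/def2-SVP in the gas phase, came out 0.9 kcal/mol too large, which counts as a hit. In the calculation, the barrier in electronic energy above the reactant at its lowest located minimum at ωB97M-V/def2-TZVP//B3LYP-D3(BJ)/def2-SVP in the gas phase of the chair path lies 3.1 kcal/mol below that of the boat path, and the chair path is favoured over the boat path, of the paths computed.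

The two transition states come next, and they need a measure of how far each bond has changed. Bond orders are Wiberg bond orders in the IAO basis and charges are IAO charges, at B3LYP-D3(BJ)/def2-SVP. Where along the path do the two saddle points stand? The transition state is early in both paths. Do their bonds and charges differ? The two paths are about the same in the mean share of their change in bond order that the two forming and breaking bonds have made, the charge on C9, the charge on O6, the charge on C1 and the charge on C5, all at the transition state. The contrast lies in the synchronicity: the synchronicity at the boat transition state, 0.68, is smaller than that at the chair transition state, 0.77. Inside the boat transition state, the two bonds that form and break can be set against each other: O6-C1 is further along than C9-C5 at the boat transition state.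

Two comparisons remain. For the two sides of the reaction, the reaction energy in electronic energy between the separate, relaxed molecules of the two sides at ωB97M-V/def2-TZVP//B3LYP-D3(BJ)/def2-SVP in the gas phase on the boat path, -37.1 kcal/mol, and that on the chair path, -37.1 kcal/mol, are about the same. The same two transition states also come with a second pair of barriers: the barrier in electronic energy above the reactant at its lowest located minimum at B3LYP-D3(BJ)/def2-SVP in the gas phase on the chair path, 21.0 kcal/mol, is lower than that on the boat path, 23.6 kcal/mol.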